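Let us put the step on the board: `F[C@@H]1[C@@](O)([C@@](OCC(F)(F)F)([NH+:7]2CCCC2)[O-:10])CC(=O)[C@H](O)[C@H]1O.c1[c:4](=[O:8])[nH:3]ccc1>>F[C@@H]1[C@](CC(=O)[C@@H]([C@H]1O)O)([C@](OCC(F)(F)F)([OH:10])[N:7]1CCCC1)O.c1c[n:3][c:4]([OH:8])cc1`. The forecaster's first thought on these structures was about charge: separated charges on nearby atoms should make the substrate very high in energy and strongly driven to neutralise.

We read the drawing for ourselves. In the substrate O10 carries the negative charge and N7 the positive one, both on the same carbon, and H7 stands on N7. In the pyridone H3 stands on N3, and O8 is double-bonded to C4. Two bonds form, O10-H3 and H7-O8. Two bonds break, N7-H7 and N3-H3. The step is a proton relay via 2-pyridone that turns a zwitterionic tetrahedral adduct into the neutral form.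

Back to the forecaster's argument. The forecaster judged the alkoxide at O10 to be a powerful base and the hydrogen on N7 unusually acidic. It reasoned that the two contacts between substrate and pyridone should be short and strong, so that the heavy atoms should need to move only slightly. It expected zero-point effects on the moving protons to erode the electronic barrier further. For the bonds that break, the forecaster reasoned that the basic alkoxide should pull H3 first. It expected the negative charge developing on O8 to pull H7 from N7 after that. It expected N3-H3 to be substantially stretched at the transition state. It expected N7-H7 to be stretched somewhat less, because that proton should follow the other.

Now we turn to the calculation. A neural network potential named OrbMol v2 provided the energies and coordinates. For the energies, counting starts at the starting minimum, with gas-phase free energy (Grimme's treatment of low modes, 1 atm and 298 K), where nothing else is named; at the start of the path the molecules lie together as one complex.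

How high is the climb? The relay faces a 3.9 kcal/mol barrier. The blind guess of 3.0 kcal/mol for the barrier lay 0.9 kcal/mol too low. Next on the board comes a reaction energy of 1.5 kcal/mol from the first minimum to the last, the products lying together as one complex. At this level the step is slightly uphill from complex to complex, so the guess of a strong drive to neutralise did not hold. The path started from a single initial conformer.

We go on to the geometry, and we take the two bonds that form. The saddle point has O10-H3 measuring 1.03 Å in the transition structure and an H7-O8 distance of 1.31 Å at the saddle point. The product has O10-H3 at 1.00 Å in the path's last minimum and an H7-O8 distance of 1.00 Å at the product end. Let us write the contrast at the saddle point beside them: H7-O8 at the saddle, 1.31 Å, is longer than O10-H3, 1.03 Å.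

Before we read any bond orders, one note for the board: the Wiberg bond orders stem from GFN2-xTB. For the two bonds that form, the saddle point shows O10-H3 with a bond order of 0.68 at the saddle and H7-O8 with a bond order of 0.35. In the pyridone it shows O8-C4 with a bond order of 1.25. For the two bonds that break, we read N7-H7 with a bond order of 0.53 and N3-H3 with a bond order of 0.16.

That leaves the lengths of those two bonds. We begin at N7, where the reactant has N7-H7 of length 1.04 Å at the path's reactant end and the saddle point has N7-H7 measuring 1.19 Å at the saddle. The forecast of 1.20 Å for N7-H7 turned out 0.01 Å too long. We finish at N3, where the reactant has an N3-H3 separation of 1.05 Å at the path's start and the saddle point has N3-H3 of length 1.59 Å in the transition structure. The forecast of 1.30 Å for N3-H3 lay 0.29 Å too short. The potential stands in for ωB97M-V/def2-TZVPD. The energy of the saddle point was lowered by three tenths of a kcal/mol, to match DFT on similar steps.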